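Let us start with what the drawing of `C[C@H:9]1N[C-:4](O)[NH+:7]=[N:3]1` tells us. We have a ring of five atoms. C9 carries a methyl group and the hydrogen H9, and its ring neighbours are N3 on one side and an unlabelled amine nitrogen on the other. C4 carries the hydroxyl group and a formal negative charge; it sits between that same amine nitrogen and N7, which bears a hydrogen and a formal positive charge and is drawn with a double bond to N3.

Now the product, `C[C:9]1=[N:3][NH:7][CH:4](O)N1`. H9 has left C9 and sits on C4, both formal charges are gone, and N7 is joined to N3 by a single bond. In our labels, C9-H9 breaks and C4-H9 forms, while C9-N3 rises to a double bond. At the saddle point the reacting atoms form a ring of four atoms.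

The saddle point and the minima on both sides of it were optimised at B3LYP-D3(BJ)/def2-SVP, and every further level is a single point on those geometries. Two questions go on the board. How high is the climb for this hydrogen shift? And by how much does that height move when we change the level?

Here we need a convention for the energies: what follows is electronic energy at B3LYP-D3(BJ)/def2-SVP in the gas phase wherever nothing else is named, with each barrier counted from the minimum at the reactant end of the path.

For the hydrogen moving from C9 to C4, the barrier in electronic energy above the minimum at the reactant end of the path in the gas phase, always with the saddle point and the minima on both sides as optimised at B3LYP-D3(BJ)/def2-SVP, comes to 30.3 kcal/mol at B3LYP-D3(BJ)/def2-SVP, 30.8 kcal/mol at B3LYP/def2-SVP, 30.9 kcal/mol at M06-2X/def2-TZVP and 28.9 kcal/mol at ωB97M-V/def2-TZVP.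

A paragraph apart for the other end of the path. To begin, the calculation gives a -37.3 kcal/mol reaction energy in electronic energy between the minima at the two ends of the path at B3LYP-D3(BJ)/def2-SVP in the gas phase. Beside it we write a -37.5 kcal/mol reaction energy in electronic energy between the minima at the two ends of the path at B3LYP/def2-SVP//B3LYP-D3(BJ)/def2-SVP in the gas phase. Next on the board is a -39.3 kcal/mol reaction energy in electronic energy between the minima at the two ends of the path at M06-2X/def2-TZVP//B3LYP-D3(BJ)/def2-SVP in the gas phase. The remaining entry is a -39.9 kcal/mol reaction energy in electronic energy between the minima at the two ends of the path at ωB97M-V/def2-TZVP//B3LYP-D3(BJ)/def2-SVP in the gas phase.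

Now the shifts of the barrier, in the same order of levels. According to the calculation, going from B3LYP-D3(BJ)/def2-SVP to B3LYP/def2-SVP//B3LYP-D3(BJ)/def2-SVP, in electronic energy in the gas phase, moves the barrier, counted from the minimum at the reactant end of the path, by 0.5 kcal/mol, which counts as about the same. Then, going from B3LYP-D3(BJ)/def2-SVP to M06-2X/def2-TZVP//B3LYP-D3(BJ)/def2-SVP, in electronic energy in the gas phase, moves the barrier, counted from the minimum at the reactant end of the path, by 0.6 kcal/mol, which counts as about the same. And finally, going from B3LYP-D3(BJ)/def2-SVP to ωB97M-V/def2-TZVP//B3LYP-D3(BJ)/def2-SVP, in electronic energy in the gas phase, lowers the barrier, counted from the minimum at the reactant end of the path, by 1.4 kcal/mol.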